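The bonds to be made and broken in `C[C@@H]1[N:9](C)[CH2:3]1>>C[C@@H]1[NH+:9](C)[CH-:3]1`: N9-H3 forms, C3-H3 breaks. The steps of one class all share one pattern of changing bonds between the same elements; in this step a hydrogen-nitrogen bond forms and a carbon-hydrogen bond breaks; the members are steps that start from one molecule, taken from two public data sets and computed anew. Membership goes by the changing bonds and by which of them share an atom, not by what else the molecule bears; the largest member has 9 non-hydrogen atoms. The reactant is an aziridine, a saturated three-membered ring of N9, C3 and one further carbon. That further carbon carries a methyl group and one hydrogen, and it is a stereocentre, drawn with a single configuration. N9 is a neutral tertiary amine nitrogen with a lone pair: its three bonds go to C3, to the methyl-bearing ring carbon and to its own methyl group. C3 is the methylene carbon of the ring, bonded to N9, to the methyl-bearing ring carbon and to two hydrogens, one of them H3. The reactant has no formal charges. N9 and C3 are direct neighbours in the ring, and H3 is bonded to C3 as drawn. In the product N9 bears the former H3 as its fourth bond, with a formal plus charge. C3 now bears one hydrogen, its two ring bonds and a lone pair, with a formal minus charge. The two opposite formal charges stand on neighbouring ring atoms. The two barriers are taken from the minimum at the reactant end of the path; one level serves throughout, B3LYP-D3(BJ)/def2-SVP in the gas phase, for geometries and harmonic frequencies too; in this class one molecule passes through the saddle point. To the electronic barrier is added the change in zero-point energy, the energy that a molecule's vibrations keep even at absolute zero. This step has an electronic barrier of 67.5 kcal/mol; with zero-point energy it stands at 64.2 kcal/mol: a correction of -3.3 kcal/mol. Over 197 counted steps of the class: a median correction of -3.7 kcal/mol, -4.3 kcal/mol to -3.2 kcal/mol for four in five; this step's correction lies inside that range. An estimate for a further step of the class: its electronic barrier with 3.7 kcal/mol taken off, give or take 0.6 kcal/mol; at least four counted steps in five bear that out. Applied here the rule yields 63.8 kcal/mol, the calculation 64.2 kcal/mol; that leaves 0.4 kcal/mol, which is inside the margin.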